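`C1CCC([NH2+:1][BH3-:8])C1.[CH2:2]=[O:5]>>C1CCC([NH:1][BH2:8])C1.[CH3:2][OH:5]`

`C1CCC([NH2+:1][BH3-:8])C1.C[CH:2]=[O:5]>>C1CCC([NH:1][BH2:8])C1.C[CH2:2][OH:5]`

One class holds both reactions shown: taken from left to right as drawn, either one is a transfer of two hydrogens from an amine borane to a carbonyl group.

Both reactions start from the same amine borane, with a cyclopentyl ring on its nitrogen and a boron bonded to that nitrogen. In it N1 is bonded to B8, N1 carries H1 and a formal plus charge, and B8 carries H8 and a formal minus charge. Its partner on the left-hand side is a carbonyl compound with the double bond C2-O5: formaldehyde in the hydrogen member, acetaldehyde in the methyl member. The right-hand side of each reaction also holds two molecules. One is common to both members: the cyclopentyl aminoborane, in which N1 and B8 are drawn without formal charges. The other is an alcohol: methanol in the hydrogen member, ethanol in the methyl member. The right-hand side has two bonds that the left-hand side lacks, H8-C2 and H1-O5. Two bonds are gone, H1-N1 and B8-H8, and C2-O5 drops to a single bond. The one group that is changed stands on C2: a hydrogen in the hydrogen member, a methyl group in the methyl member. On each side of the arrow, that group is bonded directly to C2, an atom whose bonds change.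

A difference of 1.0 kcal/mol or less is too close to call; above that, the lower reaction energy is the more negative or less positive one; gas phase and electronic energy are common to the four reaction energies; both reaction energies are defined alike: the difference between the separate, relaxed molecules of the two sides, with the left-hand side subtracted; the four numbers rest on the structures optimised at B3LYP-D3(BJ)/def2-SVP.

The reaction energies at B3LYP-D3(BJ)/def2-SVP are -25.7 kcal/mol (the hydrogen member) and -20.3 kcal/mol (the methyl member), so that the hydrogen member lies 5.4 kcal/mol lower.

For the reaction energy at ωB97M-V/def2-TZVP the calculation returns -26.5 kcal/mol for the hydrogen member and -20.8 kcal/mol for the methyl member, so that the hydrogen member lies 5.7 kcal/mol lower.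

The difference, the methyl member's reaction energy less the hydrogen member's, is what a formal exchange would cost or give: the methyl member's reaction forwards together with the hydrogen member's backwards.

The hydrogen member's reaction energy shifts by -0.8 kcal/mol between B3LYP-D3(BJ)/def2-SVP and ωB97M-V/def2-TZVP; the methyl member's shifts by -0.5 kcal/mol; the difference reads +5.4 kcal/mol at B3LYP-D3(BJ)/def2-SVP and +5.7 kcal/mol at ωB97M-V/def2-TZVP and so changes by 0.3 kcal/mol.

For 271 pairs from 249 reactions of the class, 0.5 kcal/mol is the median size of a difference's change, 1.7 kcal/mol that of a reaction energy's shift; in eight pairs out of ten the change is 1.3 kcal/mol or less; 198 pairs can be ranked at B3LYP-D3(BJ)/def2-SVP, and at ωB97M-V/def2-TZVP the ranking is unchanged in 183, reversed in none and lost, as too close, in 15; this pair was itself counted.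

For one more pair from the class, carry the difference at B3LYP-D3(BJ)/def2-SVP over unchanged; eight times out of ten the difference at ωB97M-V/def2-TZVP lies within 1.3 kcal/mol of that; of the 198 ranked pairs the ranking survives in 183; for a single reaction energy the median shift is 1.7 kcal/mol, two times the difference's 0.5 kcal/mol or more; the 1.3 kcal/mol reflects how the differences scatter, not how accurate either level is.

For this pair the rule is off by 0.3 kcal/mol, a miss within the 1.3 kcal/mol that covers eight pairs in ten; the ranking is the same both times: the hydrogen member lies lower at B3LYP-D3(BJ)/def2-SVP and at ωB97M-V/def2-TZVP.

How often such an estimate holds was counted on some computed cases of the class; for further cases it may hold less often.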